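In `c1coc(/[CH:3]=[CH:8]/[CH:4]=[CH2:1])c1.C1COC([CH:7]=[O:2])O1>>c1coc([C@H:3]2[CH:8]=[CH:4][CH2:1][O:2][C@@H:7]2C2OCCO2)c1`, a furan ring sits on C3, at one end of the four-carbon chain, while C1 at the other end is a bare methylene end. In the second molecule, C7 carries the carbonyl oxygen O2 and a five-membered ring holding two oxygen atoms. The drawing shows that C3-C7 and C1-O2 form. C8-C4 rises to a double bond, while C3-C8, C4-C1 and C7-O2 each drop to a single bond. The step drawn here, read from left to right, is a hetero-Diels-Alder reaction of a diene with a heterodienophile. The transition state is exo, and its reacting atoms form a ring of six atoms.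

The forecaster reasoned that the furan ring on C3 should act as a donor toward the diene. It expected the substituent on C7 to make the carbonyl carbon more electrophilic, and that pairing should lower the barrier. A carbonyl partner with no Lewis acid was expected to be mediocre. Bringing the diene to its s-cis shape and giving up conjugation with the furan ring should add a further cost. For the reaction energy, the forecaster argued that two pi bonds giving way to two sigma bonds should release energy. The strong carbonyl pi bond and the lost conjugation should make the release smaller than in an all-carbon case. The forecaster concluded that the electronic energy should still run clearly downhill.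

A barrier needs a stated footing. The setting, unless another is named: electronic energy, ωB97M-V/def2-TZVP//B3LYP-D3(BJ)/def2-SVP, the gas phase, with a barrier measured from the separated molecules. On the calculated path, keeping the structures of the saddle point and of the minima on both sides as B3LYP-D3(BJ)/def2-SVP gave them, the barrier in electronic energy above the separated molecules in the gas phase is 14.9 kcal/mol at B3LYP-D3(BJ)/def2-SVP, 20.3 kcal/mol at B3LYP-D3(BJ)/def2-TZVP, 12.9 kcal/mol at PBE0-D3(BJ)/def2-SVP and 20.5 kcal/mol at ωB97M-V/def2-TZVP. The blind forecast of 25.0 kcal/mol for the barrier in electronic energy above the separated molecules at ωB97M-V/def2-TZVP//B3LYP-D3(BJ)/def2-SVP in the gas phase proved 4.5 kcal/mol too high.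

Measured against the geometry's own level, from B3LYP-D3(BJ)/def2-SVP to B3LYP-D3(BJ)/def2-TZVP//B3LYP-D3(BJ)/def2-SVP the barrier, counted from the separated molecules, rises by 5.4 kcal/mol; both barriers are in electronic energy in the gas phase. With the functional changed instead, from B3LYP-D3(BJ)/def2-SVP to PBE0-D3(BJ)/def2-SVP//B3LYP-D3(BJ)/def2-SVP the barrier, counted from the separated molecules, falls by 2.0 kcal/mol; both barriers are in electronic energy in the gas phase.

The step ends with a -20.3 kcal/mol reaction energy in electronic energy between the minima at the two ends of the path at ωB97M-V/def2-TZVP//B3LYP-D3(BJ)/def2-SVP in the gas phase. The same path also has a -15.2 kcal/mol reaction energy in electronic energy between the minima at the two ends of the path at B3LYP-D3(BJ)/def2-SVP in the gas phase. The two sides show a -27.6 kcal/mol reaction energy in electronic energy between the separate, relaxed molecules of the two sides at ωB97M-V/def2-TZVP//B3LYP-D3(BJ)/def2-SVP in the gas phase. The blind forecast of -18.0 kcal/mol for the reaction energy in electronic energy between the separate, relaxed molecules of the two sides at ωB97M-V/def2-TZVP//B3LYP-D3(BJ)/def2-SVP in the gas phase proved 9.6 kcal/mol too high.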